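Notes to self, starting from the drawing: `CC[C:5]#[N+:1][O-:9].O=C/[CH:4]=[CH:8]/C(F)(F)F>>CC[C:5]1=[N:1][O:9][C@H:8](C(F)(F)F)[C@H:4]1C=O`. In the left partner an ethyl group sits on C5, C5 is triple-bonded to N1, and N1 carries O9, so this is a nitrile oxide with a formal plus on N1 and a formal minus on O9. In the right partner, C4 and C8 share a double bond and each carries one hydrogen. A formyl group sits on C4, a trifluoromethyl group sits on C8, and the double bond is drawn with those two groups on opposite sides.

What does the product look like? Walk round its ring as drawn: C5, N1, O9, C8, C4 and back to C5, a five-membered ring. The ethyl group stays on C5, the formyl group stays on C4 and the trifluoromethyl group stays on C8. Nothing leaves: every atom of both partners is in the product, and the formal charges are gone. C4 and C8 are both stereocentres in the drawn product.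

Which bonds have to change? Two bonds form, C5-C4 and O9-C8, so each end of the three-atom unit C5, N1, O9 takes one end of the old double bond. The pairing as drawn puts the ethyl-bearing carbon next to the carbon with the formyl group, and the oxygen next to the carbon with the trifluoromethyl group. C4-C8 drops to a single bond. C5-N1 is triple on the left and double on the right. The calculation treats all of this as one step, through one saddle point. At that saddle point the reacting atoms form a ring of five atoms, and the formyl group's carbonyl is s-trans to the reacting C4-C8 double bond.

No structure was relaxed in a solvent: each number there rests on single points at the gas-phase geometries and is set against the gas phase; energies are electronic, at B3LYP-D3(BJ)/def2-SVP, the barrier counted from the complex of the two partners; 0.5 kcal/mol or less counts as about the same. The calculation gives a barrier of 11.8 kcal/mol in the gas phase. In kcal/mol, acetonitrile moves the barrier up 0.3 in the conductor-like model and up 0.2 in SMD, toluene up 0.1 and up 0.4: none by more than 0.5, so all four count as about the same as in the gas phase. By charge is meant the IAO charge. The labelled atoms are the ethyl-bearing carbon C5, the nitrogen N1 and the oxygen O9 of the left partner, and the formyl-bearing carbon C4 and the trifluoromethyl-bearing carbon C8 of the right partner; C5-C4 and O9-C8 are the new bonds, C4-C8 drops to a single bond, and C5-N1 goes from triple to double. Signs aside, the labelled atoms bear about as much charge at the transition state as at the reactant end of the path: within 0.10 e. Take the 8,461 steps computed alike whose labelled atoms bear about as much charge, signs aside, at the transition state, within 0.10 e: in every 100 of them acetonitrile in the conductor-like model lowers the barrier in 54, leaves it about the same in 33 and raises it in 13; this step is among the 33 with about the same barrier; in SMD acetonitrile leaves this step's barrier about the same.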